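Anyone forecasting this step sees the drawn structures and the bonds that change, and sees no energy, no length and no charge. The drawing is all there is to go on: `Cl[C:5]([CH:3]=[C:7]=[O:6])=[O:4].C[C:9](CC(F)(F)F)=[O:1]>>C[C@@:9]1(CC(F)(F)F)[O:4][C:5](Cl)=[CH:3][C:7](=[O:6])[O:1]1`. As drawn, from left to right, this step is a [4+2] cycloaddition of an alpha-oxoketene with a carbonyl compound to a 1,3-dioxin-4-one. Partner A is `[O:6]=[C:7]=[CH:3][C:5](=[O:4])Cl`, which bears C3, O4, C5, O6 and C7, and partner B is `C[C:9](=[O:1])CC(F)(F)F`, which bears O1 and C9.

What does the drawing fix for certain? O4-C9 and C7-O1 are new bonds. The product is drawn with a six-membered ring. Going round it from C9, one meets O4, C5, C3, C7 and O1. C5-C3 rises to a double bond, while O4-C5, C3-C7 and C9-O1 each drop to a single bond. C5 keeps its chlorine, and C9 keeps its methyl group and its trifluoroethyl group.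

What the drawing leaves open is plain enough: the height of the barrier, the length of each new bond at the transition state, and where that transition state stands between the two ends of the path. A forecast has to commit on all three.

The forecaster reasoned that C7 should be the most electrophilic site of partner A. It reasoned that the ketene oxygen O6 and the acyl chloride group should draw electron density away from C7. The ketone oxygen O1 was thought to be the natural nucleophile of partner B. C7-O1 was expected to be the shorter of the two new bonds at the transition state, with O4-C9 the longer. The forecaster argued that the trifluoromethyl group would make O1 a weaker nucleophile and raise the barrier, while it would also make C9 more electrophilic. The chlorine on C5 should make partner A more reactive toward the lone pair on O1. From these effects the forecaster inferred a figure for the barrier above the complex of the two partners. The forecaster pictured a central transition state.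

Each of those commitments can now be tested, and the height of the climb comes up for testing ahead of the rest. The level is ωB97M-V/def2-TZVP//B3LYP-D3(BJ)/def2-SVP in the gas phase and the energies are given in enthalpy, unless something else is named; a barrier is counted from the complex of the two partners. The calculation finds a barrier of 10.7 kcal/mol in enthalpy above the complex of the two partners at ωB97M-V/def2-TZVP//B3LYP-D3(BJ)/def2-SVP in the gas phase. The blind forecast of 16.0 kcal/mol for the barrier in enthalpy above the complex of the two partners at ωB97M-V/def2-TZVP//B3LYP-D3(BJ)/def2-SVP in the gas phase lies 5.3 kcal/mol over the calculated value. And where does the path end? Its two ends are separated by a reaction energy of -9.8 kcal/mol in enthalpy between the minima at the two ends of the path at ωB97M-V/def2-TZVP//B3LYP-D3(BJ)/def2-SVP in the gas phase.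

How long are the new bonds at the saddle point? The optimised structure has O4-C9 measuring 2.19 Å at the transition state. The forecast of 2.35 Å for O4-C9 is 0.16 Å longer than the calculated value. The second new bond appears as C7-O1 measuring 1.75 Å. The forecast of 1.72 Å for C7-O1 is 0.03 Å shorter than the calculated value and counts as a hit. For comparison, take O4-C9 measuring 1.46 Å at the product end of the path and C7-O1 measuring 1.39 Å.

Lengths alone leave open how the electrons are shared out, and a sceptic needs a separate measure for that. Charges are IAO charges and bond orders are Wiberg bond orders in the IAO basis, at B3LYP-D3(BJ)/def2-SVP. Which way does charge run between the partners? Partner B has given up 0.24 e of charge at the transition state, and partner A has taken up 0.24 e of charge at the transition state. Which pairing of frontier orbitals stands closest? The gap from the HOMO of partner A to the LUMO of partner B at B3LYP-D3(BJ)/def2-SVP, 6.9 eV, is larger than the gap from the HOMO of partner B to the LUMO of partner A at B3LYP-D3(BJ)/def2-SVP, 5.0 eV.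

What does it cost to reshape the partners for this meeting, and what comes back? The electronic distortion energy of partner A at B3LYP-D3(BJ)/def2-SVP in the gas phase, 21.8 kcal/mol, is larger than that of partner B, 4.6 kcal/mol. Against that stands an electronic interaction energy of -26.6 kcal/mol between the two distorted partners at the transition state at B3LYP-D3(BJ)/def2-SVP in the gas phase.

One question remains: where on the path does the saddle point stand? Inside partner A the calculation shows a bond order of 1.29 for C5-C3 at the transition state, a bond order of 1.62 for O4-C5 and a bond order of 1.34 for C3-C7. Elsewhere the same structure carries a bond order of 1.56 for C9-O1 and a bond order of 1.96 for O6-C7. The new bonds come in with a bond order of 0.16 for O4-C9 and a bond order of 0.46 for C7-O1. Measured against the full change, O4-C9 has made 18% of its change in bond order, and C7-O1 has made 47% of its change in bond order. The two forming bonds have made 33% of their change in bond order on average. The blind forecast that the transition state would be central does not hold: the saddle point is early.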